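`Fc1c(F)c(F)c([C:8]#[N+:7][S-:2])c(F)c1F.CO[C:1]#[C:6]C`

When only the group on C1 changes, which distance at the transition state goes along with the barrier? I start with what all four members share. My template is `Fc1c(F)c(F)c([C:8]#[N+:7][S-:2])c(F)c1F.CO[C:1]#[C:6]C>>CO[c:1]1[c:8](-c2c(F)c(F)c(F)c(F)c2F)[n:7][s:2][c:6]1C`. One molecule is `Fc1c(F)c(F)c([C:8]#[N+:7][S-:2])c(F)c1F`, the same in every member, with a pentafluorophenyl ring on C8 and the chain C8, N7, S2. The other is an alkyne, here `C[C:6]#[C:1]OC`, with a triple bond between C1 and C6. Two bonds form: C8-C1 and S2-C6. The product `CO[c:1]1[c:8](-c2c(F)c(F)c(F)c(F)c2F)[n:7][s:2][c:6]1C` carries a five-membered ring. N7 stands between C8 and S2 in that ring and gets no new partner. That settles the drawing.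

Now the differences. C6 keeps its methyl group in every member. The varied group sits on C1, directly on the carbon that meets C8. Besides the methoxy group of the template, I have the methylthio group in `C[C:6]#[C:1]SC`, the trifluoromethyl group in `C[C:6]#[C:1]C(F)(F)F` and the bromo group in `C[C:6]#[C:1]Br`. I sort them by the atom attached to C1. Methoxy and methylthio both reach C1 through a two-bonded atom carrying a methyl group: oxygen in one, sulfur in the other. Trifluoromethyl reaches it through a carbon with three fluorines. Bromo is a single atom.

Three questions stand open. How high is each barrier? Does the reaction energy go along with it? And how far has each new bond come at the transition state, and how long is it?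

I take the energies next, and I fix their terms now. The level is ωB97M-V/def2-TZVP//B3LYP-D3(BJ)/def2-SVP in the gas phase and the energies are given in electronic energy, unless something else is named; a barrier is counted from the separated molecules. In the calculation, in rising order of the barrier in electronic energy above the separated molecules at ωB97M-V/def2-TZVP//B3LYP-D3(BJ)/def2-SVP in the gas phase: the trifluoromethyl member, 7.0 kcal/mol; the methylthio member, 9.1 kcal/mol; the bromo member, 10.7 kcal/mol, and the methoxy member, 11.0 kcal/mol, about the same. The series covers a range of 4.0 kcal/mol between the lowest and the highest value of the barrier in electronic energy above the separated molecules at ωB97M-V/def2-TZVP//B3LYP-D3(BJ)/def2-SVP in the gas phase in the series.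

One quantity at a time, then, beginning with the energy of the whole reaction. Computed for these four partners, in rising order of the reaction energy in electronic energy between the separate, relaxed molecules of the two sides at ωB97M-V/def2-TZVP//B3LYP-D3(BJ)/def2-SVP in the gas phase: the methoxy member, -93.8 kcal/mol, and the bromo member, -93.4 kcal/mol, about the same; the trifluoromethyl member, -91.0 kcal/mol; the methylthio member, -88.9 kcal/mol. Does the barrier go along with the reaction energy?

Among the four members, in four of the five pairs that differ in both, the lower barrier in electronic energy above the separated molecules at ωB97M-V/def2-TZVP//B3LYP-D3(BJ)/def2-SVP in the gas phase goes with the higher reaction energy between the separate, relaxed molecules of the two sides, in the other one with the lower.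

I turn to the transition state itself. For the bonds there, bond orders are Wiberg bond orders in the IAO basis, at B3LYP-D3(BJ)/def2-SVP. How far have the two new bonds come? The transition state is early in all four members. I look at the methoxy member on its own: C8-C1 has covered 19% of the way to its product bond order at the transition state of the methoxy member, and S2-C6 has covered 17% of the way to its product bond order. I check the remaining three as well. At the transition state of the bromo member, S2-C6 and C8-C1 are about equally far along. At the transition state of the trifluoromethyl member, S2-C6 and C8-C1 are about equally far along, and at the transition state of the methylthio member, S2-C6 and C8-C1 are about equally far along.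

Now the distances, one bond at a time. In the optimised structures, in rising order of the length of C8-C1 at the transition state: the methoxy member, 2.26 Å; the methylthio member, 2.34 Å, and the bromo member, 2.36 Å, and the trifluoromethyl member, 2.36 Å, about the same. Then for the other new bond, in rising order of the length of S2-C6 at the transition state: the trifluoromethyl member, 2.69 Å, and the methylthio member, 2.71 Å, about the same; the bromo member, 2.75 Å; the methoxy member, 2.85 Å. Does the barrier go along with the S2-C6 distance?

Among the four members, in every pair that differs in both, the lower barrier in electronic energy above the separated molecules at ωB97M-V/def2-TZVP//B3LYP-D3(BJ)/def2-SVP in the gas phase goes with the shorter S2-C6 distance at the transition state; in one further pair the barrier differs though that distance does not.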